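Question: in `COC(=O)[N-:4]/[N+:5](C)=[N:2]/C.C1[CH:1]=[CH:7]1>>COC(=O)[N:4]1[N:5](C)[N:2](C)[C@H:1]2C[C@@H:7]12`, which bonds are made and broken, and how high is the barrier of this step?

Answer: N2-C1 and N4-C7 are the two bonds that have to be made. N2-N5 drops to a single bond, and C1-C7 drops to a single bond. No pair of bonded atoms comes apart, so nothing breaks as drawn.

The three nitrogens of `C/[N:2]=[N+:5](\C)[N-:4]C(=O)OC` form an open chain with N5 in the middle and N2 and N4 at its ends. N5 carries a methyl group and the formal positive charge. N4 carries the methoxycarbonyl group and the formal negative charge. N2 carries the other methyl group and is drawn with a double bond to N5. The partner `[CH:7]1=[CH:1]C1` is cyclopropene: a ring of three carbons in which C1 and C7 are joined by the double bond and the third atom is a methylene carbon.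

The two ends of the chain are the atoms that meet the two alkene carbons: N2 goes to C1 and N4 goes to C7. This closes a new ring in `COC(=O)[N:4]1[C@@H:7]2C[C@@H:1]2[N:2](C)[N:5]1C`. As drawn, that product has a ring of five atoms, N4, N5, N2, C1 and C7, fused to the three-carbon ring at C1 and C7, and the methylene carbon stays bonded to both. Both formal charges are gone there: N4, N5 and N2 are each neutral and each carry three single bonds. The methyl groups stay on N5 and N2, and the methoxycarbonyl group stays on N4.

N2-C1 and N4-C7 form in the same step, and this step passes through one saddle point. At that saddle point the reacting atoms form a ring of five atoms, and the transition state is endo.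

No structure was relaxed in a solvent: each number there rests on single points at the gas-phase geometries and is set against the gas phase; energies are electronic, at B3LYP-D3(BJ)/def2-SVP, the barrier counted from the complex of the two partners; 0.5 kcal/mol or less counts as about the same.

The calculation gives the step a barrier of 5.9 kcal/mol in the gas phase.

The conductor-like model raises the barrier by 0.9 kcal/mol in acetonitrile and raises it by 0.5 kcal/mol in toluene: the second counts as about the same as in the gas phase.

SMD raises the barrier by 0.9 kcal/mol in acetonitrile and raises it by 0.3 kcal/mol in toluene: the second counts as about the same as in the gas phase.

Which of the two continuum models is used, the conductor-like one or SMD, moves the barrier by no more than 0.5 kcal/mol for either solvent.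

The charges are IAO charges.

The labelled atoms are the chain atoms N2, N4 and N5 and the alkene carbons C1 and C7; at them N2-C1 and N4-C7 form, and N2-N5 and C1-C7 drop to single bonds.

The labelled atoms bear 0.21 e less charge, whatever its sign, at the transition state than at the reactant end of the path.

In every 100 steps computed alike whose labelled atoms bear over 0.10 e less charge, signs aside, at the transition state, acetonitrile in the conductor-like model lowers the barrier in 30, raises it in 35 and leaves it about the same in 35: this step belongs to the 35 with the higher barrier; in SMD acetonitrile raises this step's barrier.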